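In `C/[N:6]=[C:2](\c1ccccc1Cl)[O:7][c:8]1ccccc1>>C[N:6]([C:2](c1ccccc1Cl)=[O:7])[c:8]1ccccc1`, C8-N6 forms and C8-O7 breaks, with C8 as the atom that changes partners. The starting molecule is an imidate, built on a chain of N6, C2 and O7, with an aromatic ring on C2 and another on O7. N6 carries a methyl group and is joined to C2 by a double bond. C2 has three neighbours: N6, O7 and a benzene ring with a chlorine atom on the carbon ortho to the point of attachment. O7 is singly bonded to C2 and to C8, the ring carbon through which an unsubstituted phenyl group hangs on that oxygen. The reaction carries this phenyl group from oxygen to nitrogen in one step. In the same step, O7-C2 rises to a double bond and C2-N6 drops to a single bond. The product is a tertiary amide, in which N6 now bears three carbon substituents and O7 is a carbonyl oxygen bonded to C2 alone. As drawn, this reaction is a Chapman rearrangement; a card (a summary in numbers, counted over reactions of one class) of that class is counted over 36 such reactions that we have computed ourselves; all of them start from an aryl or pyridin-2-yl N-methylimidate, a phenyl acetimidate with an aryl or furyl group on nitrogen, or phenyl N-(3-methoxyphenyl)formimidate, with a second aromatic ring on the imidoyl carbon, on the ring that shifts or on nitrogen. The setting: electronic energy, ωB97M-V/def2-TZVP//B3LYP-D3(BJ)/def2-SVP, the gas phase; a barrier is measured from the minimum at the reactant end of the path. The barriers on the card centre on a median of 41.0 kcal/mol and, for eight of ten, stay between 39.4 kcal/mol and 44.5 kcal/mol. With each member left out in turn, the median of the others misses its barrier by 1.8 kcal/mol on the mean and comes within two kcal/mol for 53% of them. Left out in its turn, this reaction is given 40.8 kcal/mol. This reaction's own calculation finds a barrier of 42.1 kcal/mol. Among the card's barriers this one lies inside the span that holds eight of ten. The estimate is 1.3 kcal/mol too low; this miss is smaller than the card's mean error, 1.8 kcal/mol. At the saddle point, C8-N6: between 1.81 Å and 1.89 Å in eight of ten of the card's reactions, 1.84 Å by the card's estimate, 1.83 Å in the calculation; C8-O7: between 1.69 Å and 1.79 Å in eight of ten of the card's reactions, 1.71 Å by the card's estimate, 1.70 Å in the calculation.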